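Student: In `O=C[CH2:1][C:2]([N:6]=[CH2:9])=[CH2:5]>>O=C[CH2:1][CH2:5][C-:2]=[N+:6]=[CH2:9]`, how does the carbon group travel from one end of the double bond to the other, and how high is the hill?

Tutor: Begin with what is drawn. In the reactant `[CH2:9]=[N:6][C:2](=[CH2:5])[CH2:1]C=O`, C1 is a methylene carbon that carries the formyl group. It is attached to C2. C2 also bears the imine nitrogen N6 and is doubly bonded to the terminal methylene C5. N6 is in turn doubly bonded to the methylene C9. In the product `[CH2:9]=[N+:6]=[C-:2][CH2:5][CH2:1]C=O`, C1 sits on C5. C2 is drawn with a negative formal charge and N6 with a positive one. Reading the two drawings side by side, C5-C1 forms and C2-C1 breaks, C5-C2 drops to a single bond, and C2-N6 rises to a double bond. The three atoms C1, C2 and C5 make up a three-membered ring at the transition state, while N6 and C9 stand outside that ring.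

What would one say from the structures alone? A forecaster pictured C1 bridging C2 and C5 and partly bonded to each. It reasoned that neither bond change could run away from the other, since C1 would be within bonding reach of C5 as soon as it lifts off C2. So the forecaster expected the two bonds to change together, in one stage with one saddle point and nothing in between. The forecaster argued that turning a neutral molecule into a charge-separated one should cost a great deal of energy, so the transition state should come late. For the barrier it reasoned that the bridged arrangement and the partly broken double bond would be costly, that the formyl group and the imine would help somewhat, and that charge separation would weigh the heaviest.

Now walk the path. Two conventions come with it: what follows is electronic energy at B3LYP-D3(BJ)/def2-SVP in the gas phase wherever nothing else is named, with each barrier counted from the minimum at the reactant end of the path, and the bond orders are of Wiberg's kind, in the IAO basis.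

Look at the triangle on the reactant side of the stretch, at where C1 stands between its old and its new partner: at 24% of the stretch of the path in which the bonds change the electronic energy at B3LYP-D3(BJ)/def2-SVP in the gas phase is 61.6 kcal/mol above the minimum at the reactant end of the path, with C5-C1 at 2.13 Å (bond order 0.16), C2-C1 at 1.72 Å (0.76).

Where is the top? In the calculation, the transition state comes at 45% of the stretch of the path in which the bonds change. On its position, the blind forecast that the transition state would be late does not hold: judged by how far the bond changes have come, the transition state is central.

The height of that top is a barrier in electronic energy above the minimum at the reactant end of the path at B3LYP-D3(BJ)/def2-SVP in the gas phase that comes to 74.2 kcal/mol. A second level on the same geometries yields a barrier in electronic energy above the minimum at the reactant end of the path at ωB97M-V/def2-TZVP//B3LYP-D3(BJ)/def2-SVP in the gas phase that comes to 76.2 kcal/mol. The blind forecast of 55.0 kcal/mol for the barrier in electronic energy above the minimum at the reactant end of the path at B3LYP-D3(BJ)/def2-SVP in the gas phase came out 19.2 kcal/mol too low.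

Beyond the top, look at the same two distances again, and at the energy that goes with them: at 73% of the stretch of the path in which the bonds change the electronic energy at B3LYP-D3(BJ)/def2-SVP in the gas phase is 57.6 kcal/mol above the minimum at the reactant end of the path, with C5-C1 at 1.70 Å (bond order 0.83), C2-C1 at 2.03 Å (0.17).

Do the two bonds of the triangle exchange as a pair? As for the sequence, the blind forecast that the two bonds would change together along the path is left without a verdict here.

That leaves the number of stages along the way, and here the forecast that the path would run in one stage holds: the path runs in one stage.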